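`C/[C:9]([N:3]=[N+:5]=[N-:2])=[N:6]\c1cccc(F)c1`

C9 is the carbon at the centre of the reactant. It carries a methyl group, a double bond to N6 and a single bond to N3. N6 carries a phenyl ring with one fluorine, meta to the point of attachment. N3 opens an azide chain of three nitrogens: N3, then N5 with a formal positive charge, then N2 at the far end with a formal negative charge. The two formal charges cancel, and the molecule is neutral. Counted along the bonds, N6, C9, N3, N5 and N2 make an open row of five atoms, with N6 and N2 at its two ends.

Drawn with labels on the reacting atoms, the step runs `C/[C:9]([N:3]=[N+:5]=[N-:2])=[N:6]\c1cccc(F)c1>>C[c:9]1[n:3][n:5][n:2][n:6]1-c1cccc(F)c1`.

The step drawn here, read from left to right, is an azide-tetrazole ring closure.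

Which bonds must change? Comparing the two drawings, the two ends of the row meet: N6-N2 forms, and it is the one new bond. The product as drawn holds a five-membered ring of four nitrogens and one carbon. The methyl group remains on C9 and the fluorophenyl ring on N6. No atom leaves and none comes in, so both sides have the same formula. The formal charges of the azide chain are gone from the drawing. Further bonds, C9-N3, N6-C9, N3-N5 and N5-N2, belong to the change as well, as they become part of the new aromatic ring. No bond of the phenyl ring or the methyl group changes as drawn.

How far apart do N6 and N2 stand on the path from the reactant end, and at what energy? For all that comes now, unless something else is named, an energy here is an electronic energy at B3LYP-D3(BJ)/def2-SVP in the gas phase, and a barrier is counted from the minimum at the reactant end of the path. Likewise, by bond order is meant the Wiberg bond order in the IAO basis. The stretch in which the bonds change is the part to follow, and the two ends of the row are the atoms to watch on it. Look at them here: at 26% of the stretch of the path in which the bonds change the electronic energy at B3LYP-D3(BJ)/def2-SVP in the gas phase is 14.2 kcal/mol above the minimum at the reactant end of the path, with N6-N2 at 2.24 Å (bond order 0.26).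

Where does the transition state lie within that stretch? The transition state lies at 34% of the stretch of the path in which the bonds change.

Does that place it towards the reactant end or the product end, going by the bonds? Judged by how far the bond changes have come, the transition state is early.

How high is that saddle point? The climb comes out as a barrier of 14.4 kcal/mol in electronic energy above the minimum at the reactant end of the path at B3LYP-D3(BJ)/def2-SVP in the gas phase. Right beside it stands a barrier of 15.3 kcal/mol in electronic energy above the minimum at the reactant end of the path at ωB97M-V/def2-TZVP//B3LYP-D3(BJ)/def2-SVP in the gas phase.

Do the bonds change in a single sweep or in separate stages? Along the path the bonds change in one stage.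

Which place on the path marks the midpoint of the new bond between the two ends of the row? N6-N2 reaches half of its change at 58% of the stretch of the path in which the bonds change.

The ring is the next thing to look at. How close have N6 and N2 come at the far side of the stretch, and where does the energy stand there? At 96% of the stretch of the path in which the bonds change the electronic energy at B3LYP-D3(BJ)/def2-SVP in the gas phase is 4.3 kcal/mol below the minimum at the reactant end of the path, with N6-N2 at 1.46 Å (bond order 1.08). At 96% of that stretch the path is not yet at its end: the energy there lies 6.8 kcal/mol above the minimum at the product end of the path. The calculation gives a reaction energy in electronic energy between the minima at the two ends of the path at B3LYP-D3(BJ)/def2-SVP in the gas phase that comes to -11.1 kcal/mol.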